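Student: Across `O=[C:4]1[CH2:9][CH:3]=[CH:8][C@H:5](C(F)(F)F)[O:2]1>>O=[C:4]=[O:2].FC(F)(F)/[CH:5]=[CH:8]/[CH:3]=[CH2:9]`, which bonds change, and what becomes of the step's reaction energy?

Tutor: Two bonds have to break, C9-C4 and C5-O2, and on the other side of the arrow C9-C3, C8-C5 and O2-C4 each rise to a double bond, while C3-C8 drops to a single bond. As drawn, from left to right, this step is a retro-hetero-Diels-Alder loss of carbon dioxide from a 3,6-dihydro-2-pyranone to a diene.

The left side is one molecule, `O=[C:4]1[CH2:9][CH:3]=[CH:8][C@H:5](C(F)(F)F)[O:2]1`, a six-membered cyclic ester. C4 is the carbonyl carbon of that ester, with O2 as the ring oxygen on it and C9 as the carbon on its other side. C9 is a methylene carbon, the one ring carbon with two hydrogens. C3 and C8 carry one hydrogen each and share the carbon-carbon double bond of the ring. C5 bears the trifluoromethyl group and one hydrogen, and it is the stereocentre of the molecule as drawn.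

The right side is two molecules. One of them, `O=[C:4]=[O:2]`, is carbon dioxide, with C4 doubly bonded to O2 and to the other oxygen. The other, `[CH2:9]=[CH:3]/[CH:8]=[CH:5]/C(F)(F)F`, is an open-chain diene whose chain runs C9, C3, C8, C5, with a methylene end at C9 and the trifluoromethyl group on C5. Its C8-C5 double bond is drawn trans, and this molecule has no stereocentre.

The two reaction energies told here are taken between the separate, relaxed molecules of the two sides, as the product side's energy less the reactant side's; the level is B3LYP-D3(BJ)/def2-SVP in the gas phase, for geometries and harmonic frequencies too; in this class one molecule becomes two. A correction of -3.7 kcal/mol leads from this step's reaction energy of 0.7 kcal/mol in electronic energy to -3.0 kcal/mol with zero-point energy. Zero-point energy is what vibrations hold even at absolute zero; two molecules made from one have fewer vibrations together than the one had. Class aside, over 8,144 computed steps in which one molecule becomes two, none larger than 24 non-hydrogen atoms, the middle one of the corrections is -3.8 kcal/mol; four in five stay between -5.0 kcal/mol and -2.4 kcal/mol; so a step of no known class is estimated by its electronic reaction energy less 3.8 kcal/mol, with 1.4 kcal/mol as the margin. -3.6 kcal/mol is the median correction of 492 counted steps of this one class; four in five of them lie from -3.9 kcal/mol to -3.3 kcal/mol; the step told here stands inside that range. The class's rule gives a further step's reaction energy with zero-point energy as its electronic reaction energy less 3.6 kcal/mol, give or take 0.3 kcal/mol, as far as that range reaches from the median; the margins told here describe the correction's spread, not the reaction energy's accuracy. On this step, by the count of molecules alone, 0.7 kcal/mol less 3.8 kcal/mol gives -3.1 kcal/mol, 0.1 kcal/mol from the computed -3.0 kcal/mol: inside the count's margin of 1.4 kcal/mol. By the class's median, 0.7 kcal/mol less 3.6 kcal/mol, the estimate for this step is -2.9 kcal/mol: a gap of 0.1 kcal/mol to the computed -3.0 kcal/mol, inside the class's margin of 0.3 kcal/mol; the two estimates are equally close.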